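`C[C@@H:9]1[CH2:1][C:6](C(=O)C(F)(F)F)=[N:5]1`

What does changing the group on C6 from trifluoroacetyl to pentafluorophenyl do to the opening of this small ring?

Start with what the drawings give you. The two reactants are `C[C@@H:9]1[CH2:1][C:6](C(=O)C(F)(F)F)=[N:5]1` and `C[C@@H:9]1[CH2:1][C:6](c2c(F)c(F)c(F)c(F)c2F)=[N:5]1`, and each is a four-membered ring holding one carbon-nitrogen double bond. C9 bears a methyl group, C1 is a methylene, N5 closes the ring, and C6 is the imine carbon that bears the group we vary. In the reaction C1-C9 breaks and the ring opens to a chain. C1-C6 rises to a double bond, N5-C9 rises to a double bond, and C6-N5 drops to a single bond. So the varied group stands directly on a reacting atom, and that atom is bonded to C1, one end of the breaking bond. Written out for the trifluoroacetyl member, the step is `C[C@@H:9]1[CH2:1][C:6](C(=O)C(F)(F)F)=[N:5]1>>C/[CH:9]=[N:5]/[C:6](C(=O)C(F)(F)F)=[CH2:1]`.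

What would one expect from the structures alone? The forecaster reasoned that the group on C6 would conjugate with one carbon-nitrogen double bond in the reactant and with a longer aza-diene at the transition state. A group that accepts pi density should gain from that lengthening, and its barrier should come down. The forecaster expected the planar trifluoroacetyl group to lie coplanar with the developing diene and to profit from the extended conjugation. The forecaster reasoned that the two ortho fluorines would twist the pentafluorophenyl ring out of plane and leave its overlap weak. It concluded that the trifluoroacetyl member would have the lower barrier. It also expected the effect to travel through conjugation alone, and it expected a clear gap between the two barriers.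

For the energies, energies are given in electronic energy at ωB97M-V/def2-TZVP//B3LYP-D3(BJ)/def2-SVP in the gas phase, unless something else is named, and a barrier is counted from the reactant at its lowest located minimum. The blind forecast that the trifluoroacetyl member would have the lower barrier holds: the barrier in electronic energy above the reactant at its lowest located minimum at ωB97M-V/def2-TZVP//B3LYP-D3(BJ)/def2-SVP in the gas phase for the pentafluorophenyl member, 35.0 kcal/mol, is higher than that for the trifluoroacetyl member, 32.9 kcal/mol. From one member to the other, the barrier in electronic energy above the reactant at its lowest located minimum at ωB97M-V/def2-TZVP//B3LYP-D3(BJ)/def2-SVP in the gas phase of the trifluoroacetyl member lies 2.1 kcal/mol below that of the pentafluorophenyl member. On the size of that gap, the blind forecast of 2.0 kcal/mol for the gap by which the trifluoroacetyl member would lie below the other, both barriers taken in electronic energy above the reactant at its lowest located minimum at ωB97M-V/def2-TZVP//B3LYP-D3(BJ)/def2-SVP in the gas phase, came out 0.1 kcal/mol too small, which counts as a hit.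

Next come the transition states themselves. A word on the bonds first: by bond order is meant the Wiberg bond order in the IAO basis, at B3LYP-D3(BJ)/def2-SVP. The transition state is central in both members.

The group stands on C6, and C6 is bonded to C1. The bond to ask about is C1-C9, the one that breaks. C1-C9 at the transition state of the pentafluorophenyl member, 2.11 Å, and that bond at the transition state of the trifluoroacetyl member, 2.10 Å, are about the same.

Now go on to the end of the step, the open chains `C=C(/N=C/C)C(=O)C(F)(F)F` and `C=C(/N=C/C)c1c(F)c(F)c(F)c(F)c1F`. The reaction energy in electronic energy between the separate, relaxed molecules of the two sides at ωB97M-V/def2-TZVP//B3LYP-D3(BJ)/def2-SVP in the gas phase for the trifluoroacetyl member, -5.5 kcal/mol, is lower than that for the pentafluorophenyl member, -2.2 kcal/mol.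

One more thing to set side by side is the pair of barriers at the level used for the geometries. The barrier in electronic energy above the reactant at its lowest located minimum at B3LYP-D3(BJ)/def2-SVP in the gas phase for the pentafluorophenyl member, 32.6 kcal/mol, is higher than that for the trifluoroacetyl member, 30.1 kcal/mol.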